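`[F:7][c:1]1[c:8](-[n:5]2[n:4]cc([c:3]2[CH3:6])C(=O)Nc2nc3c(cccc3)cc2)[c:2](ccc1)F`, case A, starts at a quinoline, whose carbon beside the ring nitrogen carries an amide nitrogen. The amide carbonyl leads onto a pyrazole, and the walk around that ring reaches N5, which holds a difluorophenyl ring through N5-C8.

`[cH:14]1cc(c[c:16]([c:15]1-[n:10]1[c:9]([CH3:11])c(-c2c(ccc3c2cn[nH]3)C)c([n:13]1)C(C)C)[F:12])NC(=O)C=C`, case B, starts at an acrylamide, whose nitrogen sits on a benzene ring. Opposite that nitrogen, C15 holds N10 of a pyrazole, and the pyrazole also carries a methylindazole and an isopropyl group.

The step, each time, is the passage of two joined aromatic rings through a common plane. Picture the pyrazole held still while the benzene ring spins on its axis; every bond stays in place, and start and end are drawn alike. Both energies and geometries were computed with a neural network potential, OrbMol v2. Both axes join a pyrazole nitrogen to a benzene carbon, and the pyrazole side of each holds the same pair of neighbours. The drawings part at a single position on the benzene side, C1 against C14.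

Take case A first, and watch the edges as they meet. Around N5-C8 of case A, C3 bears a methyl group, N4 is bare, C2 bears a fluorine and C1 bears a fluorine. Going through the plane brings C3 of case A past C1 and N4 past C2. In the form it leaves the angle between the two ring planes of case A is about 70°, at the transition state 1°, in the form it reaches about 70°. On the edge where C3 of case A faces C1, the closest contact at the transition state is H6···F7 at 2.26 Å.

Now the other molecule, read the same way, atom by atom. Next to the axis of case B, C9 bears a methyl group, N13 is bare, C16 bears a fluorine and C14 bears a hydrogen. In the flat form of case B C9 lines up with C14, and N13 with C16. The angle between the two ring planes of case B reads 0° at the transition state, against about 80° in the form it leaves and about 75° in the form it reaches. At the saddle point the torsion C9-N10-C15-C16 of case B comes to 180°. Where C9 of case B passes C14, H11···H14 closes to 2.05 Å at the saddle. On the edge where N13 of case B faces C16, the closest contact at the saddle point is N13···F12 at 2.57 Å. N10-C15 of case B keeps the value 1.42 Å from start to end. The angle C9-N10-C15 of case B goes from 127° in the form it leaves to 131° at the transition state and to 127° in the form it reaches.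

The scale is gas-phase electronic energy, from the starting form. The two turns cost a barrier of 17.1 kcal/mol for case A and a barrier of 7.4 kcal/mol for case B. One starting conformer of each molecule was followed. End minus start of case A comes to 0.1 kcal/mol, and the two count as level. Each molecule has one located transition state here, and more may exist. The end minus the start of case B comes to 0.0 kcal/mol, and the two count as level. The potential imitates ωB97M-V with def2-TZVPD. Now set the two turns side by side. From case B to case A the barrier goes up by 9.7 kcal/mol. The quinoline amide belongs to case A alone, and the acrylamide, the indazole and the isopropyl group belong to case B alone. These molecules differ in more than the groups beside the axis.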